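`C[C:3](=O)[CH:7](C)/[N:2]=[CH:9]\O`

Two carbons flank the nitrogen N2 in the reactant as drawn. C7 carries a hydrogen, a methyl group and an acetyl group, whose carbonyl carbon is C3; C9 carries a hydrogen and a hydroxyl group and is joined to N2 by a double bond. The step as drawn is `C[C:3](=O)[CH:7](C)/[N:2]=[CH:9]\O>>C[C:3](=O)[CH:9](O)/[N:2]=[CH:7]\C`. The steps of its class are taken from two public data sets and computed anew: those in which the same pattern of bonds between the same elements forms, breaks and changes in order. In the reactant, C3 is bonded to its carbonyl oxygen, to a methyl group and to C7, and C7 has four single bonds: to C3, to N2, to its methyl group and to its hydrogen. C9 has no bond to C3 here; the path between these two atoms along the chain runs through C7 and N2. The step carries the acetyl group from one carbon flanking the nitrogen to the other. The C3-C7 bond breaks and the C9-C3 bond forms, while C3 keeps its oxygen and its methyl group. The C7-N2 bond rises to a double bond and the C9-N2 bond drops to a single bond, and N2 stays bonded to both carbons. The hydroxyl group stays on C9, the methyl group stays on C7, and each of these two carbons keeps its hydrogen. The product is new in one carbon-carbon bond: C9 now bears the acetyl group beside its hydroxyl group. At the saddle point, C3, C7, N2 and C9 form a ring of four atoms. Both barriers are electronic energies in the gas phase, counted from the minimum at the reactant end of the path, on geometries from B3LYP-D3(BJ)/def2-SVP. The barrier of this step: 74.8 kcal/mol at B3LYP/def2-SVP; 74.1 kcal/mol at B3LYP-D3(BJ)/def2-SVP; the move, -0.7 kcal/mol. Of its class 135 steps are computed alike: for them that move has a median of -0.6 kcal/mol, and eight of ten lie between -1.4 kcal/mol and +0.3 kcal/mol: this step lies inside that span. For a next step of this class computed alike: add the class's median to the barrier at B3LYP/def2-SVP and allow for 0.9 kcal/mol: in eight of ten or more of these steps the sum lay that near the barrier at B3LYP-D3(BJ)/def2-SVP. For this step too the sum came within the allowance: 74.2 kcal/mol, 0.1 kcal/mol from its barrier at B3LYP-D3(BJ)/def2-SVP; taken as it is, the barrier at B3LYP/def2-SVP misses that at B3LYP-D3(BJ)/def2-SVP by 0.7 kcal/mol; this step is one of the 135 steps counted.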